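The bonds to be made can be read from the drawing `CO/[CH:9]=[CH:8]\[CH:2]=[CH2:6].CN(C)C(=O)[C:4]#[CH:5]>>CO[C@H:9]1[CH:8]=[CH:2][CH2:6][C:4](C(=O)N(C)C)=[CH:5]1`: C6-C4 closes at one end of the new ring and C9-C5 at the other. Nothing has to be broken outright; beside the two new bonds, what changes is the order of bonds already present. On the left stands the diene `[CH2:6]=[CH:2]/[CH:8]=[CH:9]\OC`, with a methoxy group on C9 and a methylene end at C6. Its partner `[CH:5]#[C:4]C(=O)N(C)C` carries a dimethylamide group on C4, and C5 bears a hydrogen. In the product `CO[C@H:9]1[CH:8]=[CH:2][CH2:6][C:4](C(=O)N(C)C)=[CH:5]1`, the atoms C9, C8, C2, C6, C4 and C5 make up a six-membered ring. C2-C8 rises to a double bond, while C6-C2 and C8-C9 each drop to a single bond. C4-C5 drops from a triple to a double bond. The step drawn here, read from left to right, is a Diels-Alder reaction with an alkyne as the dienophile. Turning an acyl group about its bond to the alkyne carbon can give more than one saddle point, and only one of them is given here, so its barrier is not shown to be the lowest; a check of eight reactions of amide, aldehyde, trifluoromethyl ketone and diester alkynes (b3lyp-d3bj with def2-svp, up to five starts each) found two to four, the two lowest about the same in height on six, close on two.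

The saddle point, where the reacting atoms form a ring of six atoms, was located at B3LYP-D3(BJ)/def2-SVP, and the minima on both sides were optimised at that same level. Every other level named below is a single point on those geometries. Two questions stay open for this one saddle point. How high is its barrier, and how far does that number differ from one level to the next? How far does the reaction energy differ? Energies are given in electronic energy at B3LYP-D3(BJ)/def2-SVP in the gas phase and a barrier is counted from the separated molecules, unless something else is named.

The shifts come before the barriers themselves. For the first single point, which changes the basis set alone, with B3LYP-D3(BJ)/def2-SVP as the reference, B3LYP-D3(BJ)/def2-TZVP//B3LYP-D3(BJ)/def2-SVP gives a barrier, counted from the separated molecules, that is 3.5 kcal/mol higher, in electronic energy in the gas phase. The next three levels share a second functional and differ from one another in basis set. Taking the basis set of the reference, with B3LYP-D3(BJ)/def2-SVP as the reference, ωB97X-D/def2-SVP//B3LYP-D3(BJ)/def2-SVP gives a barrier, counted from the separated molecules, that is 4.2 kcal/mol higher, in electronic energy in the gas phase. Taking the basis set of the first single point, with B3LYP-D3(BJ)/def2-SVP as the reference, ωB97X-D/def2-TZVP//B3LYP-D3(BJ)/def2-SVP gives a barrier, counted from the separated molecules, that is 7.7 kcal/mol higher, in electronic energy in the gas phase. With the remaining basis set of this series, with B3LYP-D3(BJ)/def2-SVP as the reference, ωB97X-D/6-311+G(d,p)//B3LYP-D3(BJ)/def2-SVP gives a barrier, counted from the separated molecules, that is 6.4 kcal/mol higher, in electronic energy in the gas phase. The last level uses a third functional, and for it with B3LYP-D3(BJ)/def2-SVP as the reference, M06-2X/6-311+G(d,p)//B3LYP-D3(BJ)/def2-SVP gives a barrier, counted from the separated molecules, that is 4.3 kcal/mol higher, in electronic energy in the gas phase.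

Now the barriers, in the same order of levels. The level of the geometry itself gives a barrier of 15.7 kcal/mol at B3LYP-D3(BJ)/def2-SVP in the gas phase, in electronic energy, above the separated molecules. The first single point yields a barrier of 19.2 kcal/mol at B3LYP-D3(BJ)/def2-TZVP//B3LYP-D3(BJ)/def2-SVP in the gas phase, in electronic energy, above the separated molecules. The series on the second functional opens with a barrier of 19.9 kcal/mol at ωB97X-D/def2-SVP//B3LYP-D3(BJ)/def2-SVP in the gas phase, in electronic energy, above the separated molecules. Next comes a barrier of 23.4 kcal/mol at ωB97X-D/def2-TZVP//B3LYP-D3(BJ)/def2-SVP in the gas phase, in electronic energy, above the separated molecules. The series closes with a barrier of 22.1 kcal/mol at ωB97X-D/6-311+G(d,p)//B3LYP-D3(BJ)/def2-SVP in the gas phase, in electronic energy, above the separated molecules. The third functional gives a barrier of 20.0 kcal/mol at M06-2X/6-311+G(d,p)//B3LYP-D3(BJ)/def2-SVP in the gas phase, in electronic energy, above the separated molecules.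

The reaction energies of the step, read from left to right, stand in that order too. The level of the geometry gives a reaction energy of -61.0 kcal/mol at B3LYP-D3(BJ)/def2-SVP in the gas phase, in electronic energy, between the separate, relaxed molecules of the two sides. The first single point yields a reaction energy of -54.3 kcal/mol at B3LYP-D3(BJ)/def2-TZVP//B3LYP-D3(BJ)/def2-SVP in the gas phase, in electronic energy, between the separate, relaxed molecules of the two sides. The second functional opens with a reaction energy of -67.1 kcal/mol at ωB97X-D/def2-SVP//B3LYP-D3(BJ)/def2-SVP in the gas phase, in electronic energy, between the separate, relaxed molecules of the two sides. Next comes a reaction energy of -60.6 kcal/mol at ωB97X-D/def2-TZVP//B3LYP-D3(BJ)/def2-SVP in the gas phase, in electronic energy, between the separate, relaxed molecules of the two sides. That series closes with a reaction energy of -62.0 kcal/mol at ωB97X-D/6-311+G(d,p)//B3LYP-D3(BJ)/def2-SVP in the gas phase, in electronic energy, between the separate, relaxed molecules of the two sides. The third functional gives a reaction energy of -59.6 kcal/mol at M06-2X/6-311+G(d,p)//B3LYP-D3(BJ)/def2-SVP in the gas phase, in electronic energy, between the separate, relaxed molecules of the two sides.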